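Start with the groups at the reacting atoms, read straight off the drawing: `C[C:7]1=[CH:3][CH2:1][CH:8]=[C:9](c2ccccc2)[CH2:10]1>>C[c:7]1[cH:3][cH:1][cH:8][c:9](-c2ccccc2)[cH:10]1.[H][H]`. The reacting carbons are C1 and C10, each a methylene carbon in the reactant. C10 lies between C7, which carries the methyl group, and C9, which carries the phenyl group, so both substituents sit on ring neighbours of C10. Neither group stands on a reacting carbon itself. C1 lies between C3 and C8, and each of those two carries one hydrogen and no substituent. The reacting hydrogens are H1 on C1 and H10 on C10. The step drawn here, read from left to right, is a loss of dihydrogen from a cyclohexa-1,4-diene to an arene.

Note to self on the skeleton: the reactant is a six-membered carbon ring with two ring double bonds. Going round the ring from C1, the order is C3, C7, C10, C9, C8 and back to C1. C3-C7 and C9-C8 are the drawn double bonds, and C1-C3, C1-C8, C7-C10 and C10-C9 are drawn single. The two methylene carbons stand opposite each other across the ring, with one double bond on each side between them.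

The product side has two molecules: dihydrogen, and a benzene ring carrying the methyl group on C7 and the phenyl group on C9. C7 and C9 are both bonded to C10, so the two substituents stay meta to each other, with C10 between them. The phenyl ring is drawn the same on both sides, and so is the methyl group.

Three bonds are drawn forming or breaking: H1-C1 breaks, C10-H10 breaks, and H1-H10 forms. H1 and H10 start on opposite ring atoms and end bonded to each other, leaving as one molecule in the same step. Each methylene carbon keeps its other hydrogen, so C1 and C10 end up as ring carbons with one hydrogen each, like C3 and C8. No carbon-carbon bond is drawn forming or breaking, and the ring stays intact. In the arene the ring bonds are drawn alike, so the drawn double bonds of the reactant are gone as separate features.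

Energies are electronic, at B3LYP-D3(BJ)/def2-SVP in the gas phase, counted from the minimum at the reactant end of the path; how far a bond has come means the share made of its change in Wiberg bond order between the path's two ends. 46.4 kcal/mol up to the saddle point, -1.7 kcal/mol from end to end of the path. The saddle point has H1-H10 at 1.03 Å (bond order 0.43), H1-C1 at 1.51 Å (bond order 0.45) and C10-H10 at 1.50 Å (bond order 0.47). On the mean the three forming and breaking bonds have come 48% of their way at the saddle point; the 113 steps of its class computed alike show a median of 48%, eight of ten between 46% and 48%: this step lies at the upper edge of that span, within a point of its end. Halved at the median of their reaction energies, -2.4 kcal/mol, these steps show a median of 47% at the saddle points of the more downhill half and of 48% in the other half: within a point of each other: in this class the two halves do not part; this step is of the less downhill half. Beside two other classes computed alike, from the most downhill on, each with its median reaction energy and the median of how far the bonds have come at its saddle points: a loss of carbon dioxide from a dioxazolone to an isocyanate (the Lossen type), 259 steps: -46.1 kcal/mol, 45%; a rearrangement of an isocyanide to a nitrile, 195 steps: -19.3 kcal/mol, 61%; this step's class, 113 steps: -2.4 kcal/mol, 48%. On a next step of this step's class allow for 2 points to either side of the class's median: eight of ten or more of its steps lie within that.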